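Which bonds are new and which are gone between the two sides of `c1ccc(/[N:9]=[CH:4]/[O:1][c:5]2ccccc2)cc1>>c1ccc([N:9]([CH:4]=[O:1])[c:5]2ccccc2)cc1`, and what stands at the reacting atoms?

The step drawn here, read from left to right, is a Chapman rearrangement.

On the left-hand side a phenyl ring sits on N9, and a second phenyl ring is attached through its carbon C5 to O1. Between these two heteroatoms stands C4, which carries a hydrogen and is joined to O1 by a single bond and to N9 by a double bond. This molecule is a phenyl imidate. C5 bears no hydrogen; its partners are O1 and its two neighbours in the ring. The right-hand molecule is a formamide, diphenylformamide: N9 bears both phenyl rings and C4, and C4 carries its hydrogen and a doubly bonded O1. Both sides hold the same atoms, so the two molecules are isomers.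

C5-N9 is the new bond on the product side, and C5-O1 breaks. The ring carbon C5 passes from O1 to N9. In the chain between the two heteroatoms, O1-C4 rises to a double bond and C4-N9 drops to a single bond. On the product side N9 has three carbon neighbours: C4, C5 and the ring carbon of its original phenyl group. O1 has C4 as its sole partner there.

Reaction energies are differences between the reactant and the product, each at its lowest located minimum; one set of geometries, optimised at B3LYP-D3(BJ)/def2-SVP, serves both levels; all energies are electronic energies in the gas phase.

This step's reaction energy is -17.7 kcal/mol at B3LYP-D3(BJ)/def2-SVP and -17.8 kcal/mol at ωB97M-V/def2-TZVP, a shift of -0.1 kcal/mol.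

Within the class, over 151 counted steps, the shift has its median at +1.2 kcal/mol; 0.0 kcal/mol to +2.1 kcal/mol holds eight of ten; among those counted, this step lies under that span.

With a further step of this class in hand, the estimate of the reaction energy at ωB97M-V/def2-TZVP is the value at B3LYP-D3(BJ)/def2-SVP plus 1.2 kcal/mol; the margin is 1.2 kcal/mol, as far as that span reaches from the median; such a margin covers the move from one level to the other and says nothing of the error left at the second.

Applied to this step, the rule turns -17.7 kcal/mol into -16.5 kcal/mol (plus 1.2 kcal/mol); at ωB97M-V/def2-TZVP the calculation gives -17.8 kcal/mol; the difference, 1.3 kcal/mol, is outside the margin.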